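What could the forecaster see, and what not? It saw the drawn step, the list of bonds that change, the level and the medium, and it saw no number of the calculation. The drawn step is `CO[C:3]1=[C:8](OC(C)=O)[CH2:4][O:6][C:7](=O)[CH2:2]1>>CO[C:3]([C:8](OC(C)=O)=[CH2:4])=[CH2:2].O=[C:7]=[O:6]`.

What do the structures themselves say? The six-membered ring holds C2, C3, C8, C4, O6 and C7. A methoxy group sits on C3, an acetoxy group sits on C8, and C7 carries the carbonyl oxygen. C2-C7 and C4-O6 break, C3-C8 drops to a single bond, and C2-C3 and C8-C4 each rise to a double bond. O6-C7 rises to a double bond, and C7 leaves with its two oxygens as carbon dioxide. The step drawn here, read from left to right, is a retro-hetero-Diels-Alder loss of carbon dioxide from a 3,6-dihydro-2-pyranone to a diene.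

How high should the barrier be? The forecaster reasoned that a strong carbon-carbon bond and a strong carbon-oxygen bond would both have to stretch in the same transition state. It expected only partial compensation from the forming diene and from carbon dioxide. The forecaster concluded that the step would be thermally demanding. The methoxy group and the acetoxy group should stabilize the developing conjugated system, and that should lower the barrier somewhat.

How long should the two breaking bonds be at the transition state? The forecaster reasoned that carbon-carbon bonds would start out longer and that their breaking would be the harder component, so C2-C7 should stretch more in absolute terms. The forecaster expected C4-O6 to stretch less, since it thought the carbon-oxygen bond the more polar one and the acyloxy fragment a good leaving group.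

What should the transition state look like as a whole? The forecaster pictured it roughly midway between reactant and product in bond-order terms, and it concluded that the transition state would be central.

How high is the barrier in the calculation? Energies are given in electronic energy at ωB97M-V/def2-TZVP//B3LYP-D3(BJ)/def2-SVP in the gas phase, unless something else is named, and a barrier is counted from the minimum at the reactant end of the path. The calculation gives a 36.0 kcal/mol barrier in electronic energy above the minimum at the reactant end of the path at ωB97M-V/def2-TZVP//B3LYP-D3(BJ)/def2-SVP in the gas phase. The blind forecast of 33.0 kcal/mol for the barrier in electronic energy above the minimum at the reactant end of the path at ωB97M-V/def2-TZVP//B3LYP-D3(BJ)/def2-SVP in the gas phase was 3.0 kcal/mol too low. The step as a whole has a reaction energy in electronic energy between the minima at the two ends of the path at ωB97M-V/def2-TZVP//B3LYP-D3(BJ)/def2-SVP in the gas phase that comes to -7.3 kcal/mol.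

How far does each breaking bond stretch? The optimised structures have C2-C7 measuring 1.52 Å at the reactant end of the path and C2-C7 measuring 1.68 Å at the transition state. The forecast of 2.20 Å for C2-C7 was 0.52 Å too long. The second breaking bond appears with C4-O6 measuring 1.42 Å at the reactant end of the path and C4-O6 measuring 2.17 Å at the transition state. For this carbon-oxygen bond, the forecast of 2.05 Å for C4-O6 was 0.12 Å too short, which counts as a hit.

What happens at the atoms of that carbon-oxygen bond? Charges are IAO charges and bond orders are Wiberg bond orders in the IAO basis, at B3LYP-D3(BJ)/def2-SVP. The oxygen end shows O6 with a charge of -0.33 e at the reactant end of the path and O6 with a charge of -0.45 e at the transition state. The carbon end shows C4 with a charge of -0.05 e at the reactant end of the path and C4 with a charge of -0.13 e at the transition state.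

How far have the bonds come at the saddle point? The two breaking bonds stand at a C2-C7 bond order of 0.72 and a C4-O6 bond order of 0.29. The new double bonds show a C2-C3 bond order of 1.17, a C8-C4 bond order of 1.50 and an O6-C7 bond order of 1.47. The double bond of the ring has a C3-C8 bond order of 1.27. Counted as progress, C2-C7 has made 25% of its change in bond order, and C4-O6 has made 69% of its change in bond order. The two breaking bonds have made 47% of their change in bond order on average. Along the path the bonds change in one stage. The blind forecast that the transition state would be central holds: this is a central transition state.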